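`CC(C)/[CH:8]=[S+:2]/[O-:6].N#Cc1cccc([C:4]#[CH:7])c1`

Five atoms make up the ring in which the bonds change: C8, S2, O6, C4 and C7. Three of them come from `CC(C)/[CH:8]=[S+:2]/[O-:6]`, the other two from `N#Cc1cccc([C:4]#[CH:7])c1`. Notes on the sulfur compound: C8 carries one hydrogen and an isopropyl group and is double-bonded to S2. S2 carries O6, with the formal plus charge on S2 and the formal minus charge on O6. Across the C8-S2 double bond, the isopropyl group stands trans to O6. The other molecule is a terminal alkyne: C7 carries the hydrogen and C4 carries a benzene ring. That ring has a cyano group meta to the triple bond.

Now the reaction. The two ends of the three-atom unit C8, S2, O6 add across the triple bond. C8-C7 forms, joining C8 to the hydrogen-bearing alkyne carbon, and O6-C4 forms, joining O6 to the carbon that carries the benzene ring, both in the same step. C8-S2 drops to a single bond, and C7-C4, drawn triple in the alkyne, is drawn double in the product. S2 and O6 stay joined, with a single line between them in both drawings, and their formal charges are gone from the drawing.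

The product is `CC(C)[C@H:8]1[S:2][O:6][C:4](c2cccc(C#N)c2)=[CH:7]1`, a neutral five-membered ring. Walking round it: C8, S2, O6, C4, C7 and back to C8. The isopropyl group stays on C8, now a ring carbon with four single bonds, its hydrogen kept, and a stereocentre as drawn. The benzene ring stays on C4, which has O6 as a neighbour and the ring double bond to C7. C7 keeps its hydrogen. The cyano group stays on the benzene ring, outside the new ring, still meta to the point of attachment.

A card of this reaction's class is counted over 44 reactions that we have computed ourselves, each with a path that joins its two ends; each is, as drawn, a 1,3-dipolar cycloaddition of a sulfine (a thiocarbonyl oxide) to an alkyne; all of them are computed here along the path that bonds the substituted carbon of the alkyne to the oxygen end of the dipole, and vary in the group trans to the oxygen on the thiocarbonyl S-oxide's hydrogen-bearing carbon and in the group on the triple bond. A barrier counts from the separated molecules; all energies are electronic, at ωB97M-V/def2-TZVP//B3LYP-D3(BJ)/def2-SVP in the gas phase. On the card the middle eight tenths of the barriers run from 15.9 kcal/mol to 20.4 kcal/mol, around a median of 17.9 kcal/mol. Tried on its own members, each left out in turn, the median of the others misses the calculated barrier by 1.3 kcal/mol on the mean; 75% of these estimates lie within two kcal/mol. The card's estimate for this reaction, made without it, comes to 17.9 kcal/mol. Computed for this reaction itself, the barrier is 20.4 kcal/mol. Among the card's barriers this one lies at the upper edge of the span that holds eight of ten. The estimate came out 2.5 kcal/mol too low, a miss larger than the card's mean error of 1.3 kcal/mol. At the saddle point, for C8-C7 eight of ten of the card's reactions have 2.06 Å to 2.24 Å, the card estimates 2.10 Å, and the calculation gives 2.07 Å; for O6-C4 eight of ten of the card's reactions have 2.13 Å to 2.42 Å, the card estimates 2.35 Å, and the calculation gives 2.50 Å. By how far its bonds have changed, this is an early transition state.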